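`[CH2:3]=[S+:9][O-:6].CCC(=O)/[CH:7]=[CH:5]\C`

The ring of five atoms in which the bonds change at the saddle point, C3, S9, O6, C5 and C7, comes from the two molecules of the reaction as drawn: `[CH2:3]=[S+:9][O-:6].CCC(=O)/[CH:7]=[CH:5]\C>>CCC(=O)[C@H:7]1[CH2:3][S:9][O:6][C@H:5]1C`. The step drawn here, read from left to right, is a 1,3-dipolar cycloaddition of a sulfine (a thiocarbonyl oxide) to an alkene.

The sulfine `[CH2:3]=[S+:9][O-:6]` supplies three of these atoms in an open chain: the methylene end C3, the central sulfur S9 and the terminal oxygen O6. As drawn, C3 is doubly bonded to S9, S9 carries a formal positive charge and O6 carries a formal negative charge. C3 bears two hydrogens and no other group, and S9 is bonded to C3 and O6 alone.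

The alkene `CCC(=O)/[CH:7]=[CH:5]\C` supplies the other two atoms, C7 and C5, joined by a double bond drawn cis. Each of them bears one hydrogen. C7 carries the propanoyl group, which places a ketone carbonyl directly on the double bond, with an ethyl group on the carbonyl carbon. C5 carries a methyl group.

Across the step, two new bonds form. C3 joins C7 in a new carbon-carbon bond, and O6 joins C5 in a new carbon-oxygen bond. C3-S9 drops to a single bond, and C7-C5 drops to a single bond. S9 and O6 are joined by a single bond in both drawings.

The drawn product `CCC(=O)[C@H:7]1[CH2:3][S:9][O:6][C@H:5]1C` carries no formal charges. Its saturated ring of five atoms runs from C7 through C3, S9, O6 and C5 and closes on C7, with sulfur and oxygen adjacent. The propanoyl group stands on C7 and the methyl group on C5, and C3 is a ring methylene between C7 and S9. C7 and C5 are drawn as stereocentres, each with its hydrogen. The methylene carbon of the sulfine thus ends on the carbon bearing the propanoyl group, and the sulfine oxygen on the carbon bearing the methyl group. At the saddle point, the ring of the reacting atoms is exo, and the ketone carbonyl is s-cis to the reacting C7-C5 double bond.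

At B3LYP-D3(BJ)/def2-SVP in the gas phase: electronic energies, counted from the complex of the two partners; a bond's progress is the share made of its change in Wiberg bond order between the path's two ends. 15.0 kcal/mol is the barrier, -33.6 kcal/mol the reaction energy. The saddle point has C3-C7 at 2.28 Å (bond order 0.34) and O6-C5 at 2.09 Å (bond order 0.35). At the saddle point the two forming bonds have come 35% of their way on the mean; its class, 299 steps computed alike, has a median of 37%, with eight of ten from 33% to 39%: this step lies inside that span. Halved at the median of their reaction energies, -30.6 kcal/mol, these steps show a median of 36% at the saddle points of the more downhill half and of 38% in the other half: in this class the bonds have come less far at the saddle points of the more downhill steps; this step is of the more downhill half. Three classes, computed alike and ordered by their median reaction energies, each with that median and, behind it, the median of how far the bonds have come at its saddle points: 233 steps of the kind a 1,3-dipolar cycloaddition of a diazo compound to an alkyne: -44.0 kcal/mol, 27%; this step's own class, 299 steps: -30.6 kcal/mol, 37%; 509 steps of the kind a Cope rearrangement: -2.0 kcal/mol, 49%. On a next step of this step's class allow for 4 points to either side of the class's median: eight of ten or more of its steps lie within that; less far the more downhill that next step is. A basis as small as def2-SVP describes oxidised sulfur poorly. With the geometries unchanged, a better level, ωB97M-V/def2-TZVP, gives this step a barrier of 22.2 kcal/mol and a reaction energy of -29.6 kcal/mol. At ωB97M-V/def2-TZVP the median reaction energy for this step's class would be about -27 kcal/mol in place of -30.6 kcal/mol.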